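Student: What has to happen in this step, and how high is its barrier once the level of theory changes?

Tutor: Begin with the bonds. In `C1[C@H]2[CH2:6][C@H:4]2[C:7]12C[CH2:1]2` three bonds have to go: C1-H1 breaks, C6-H6 breaks, and C7-C4 breaks. One new bond appears, H1-H6 forms, and the two hydrogen atoms leave as `[H][H]`. What remains is `[CH:4]1=[CH:6]C1C[C:7]1=[CH:1]C1`. Read the drawn structures on both sides and you also see that C1-C7 rises to a double bond and that C6-C4 rises to a double bond.

Now follow the named atoms round. H6 sits on C6, C6 is joined to C4, C4 to C7, C7 to C1, and C1 carries H1. Once H1 meets H6 the chain is closed, so at the saddle point the reacting atoms form a ring of six atoms. C7 is the spiro carbon of the reactant, shared by a three-membered ring and a four-membered ring. Cutting C7-C4 opens the four-membered ring, and both three-membered rings are still there in the product, each now holding one of the new double bonds, with a methylene group linking them.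

That is what the structures tell us. They leave open how high the climb to this saddle point is, and how the number moves when the same geometries are taken to another functional and basis set. Before any energy, a word on the convention: energies are given in electronic energy at B3LYP-D3(BJ)/def2-SVP in the gas phase, unless something else is named, and a barrier is counted from the minimum at the reactant end of the path.

For the geometry's own level the calculation gives a 119.3 kcal/mol barrier in electronic energy above the minimum at the reactant end of the path at B3LYP-D3(BJ)/def2-SVP in the gas phase. Between the two ends of the path it gives a reaction energy of 79.3 kcal/mol in electronic energy between the minima at the two ends of the path at B3LYP-D3(BJ)/def2-SVP in the gas phase.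

What does the dispersion term do here? The calculation finds that at B3LYP-D3(BJ)/def2-SVP, in electronic energy, the D3(BJ) dispersion term lowers the barrier, counted from the minimum at the reactant end of the path, by 2.4 kcal/mol.

Next come the other two functionals. For the former, going from B3LYP-D3(BJ)/def2-SVP to M06-2X/def2-TZVP//B3LYP-D3(BJ)/def2-SVP, in electronic energy in the gas phase, raises the barrier, counted from the minimum at the reactant end of the path, by 6.7 kcal/mol. For the latter, going from B3LYP-D3(BJ)/def2-SVP to ωB97M-V/def2-TZVP//B3LYP-D3(BJ)/def2-SVP, in electronic energy in the gas phase, raises the barrier, counted from the minimum at the reactant end of the path, by 8.6 kcal/mol.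

Set side by side, with the saddle point and the minima on both sides kept as optimised at B3LYP-D3(BJ)/def2-SVP, the barrier in electronic energy above the minimum at the reactant end of the path in the gas phase comes to 121.7 kcal/mol at B3LYP/def2-SVP, 126.0 kcal/mol at M06-2X/def2-TZVP, 127.9 kcal/mol at ωB97M-V/def2-TZVP and 119.3 kcal/mol at B3LYP-D3(BJ)/def2-SVP.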